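The forecaster could see the two structures, the bonds that change, the level and the medium. It could see no number from the calculation, neither a length nor an energy. So let us put on the board what it had in front of it: `CC(=O)c1ccc([C@@H:1]([O:2][CH:9]=[CH2:6])[CH:3]=[CH2:7])cc1>>CC(=O)c1ccc(/[CH:1]=[CH:3]\[CH2:7][CH2:6][CH:9]=[O:2])cc1`

The step drawn here, read from left to right, is a Claisen-type [3,3]-sigmatropic rearrangement of an allyl vinyl or allyl aryl ether, sulfide or amine.

We read the left side together. C1 carries the aryl ring, and an acetyl group stands para to it on that ring. C1 is also bonded to O2 and to C3, and C3-C7 is drawn double. O2 goes on to C9, and C6-C9 is drawn double. Six atoms thus run in a chain from C6 through C9, O2, C1 and C3 to C7. Now we follow the drawing across the arrow. C6-C7 forms and O2-C1 breaks. C9-O2 rises to a double bond and C1-C3 gains double-bond character. C6-C9 drops to a single bond, and C3-C7 drops to a single bond.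

Now we try to think as the forecaster thought. The forecaster reasoned that the aryl group on C1 would be the substituent that mattered. It reasoned that the alkene developing between C1 and C3 would gain conjugation with the ring. Any partial positive or radical character at C1 should spread into that ring. The forecaster pictured C6-C7 as a loose forming bond between two unsubstituted terminal carbons. O2-C1 should be stretched at the transition state. The forecaster concluded that the transition state would be central since the aryl conjugation would be partly developed and both bonds would sit at intermediate values. The barrier should lie under that of the unsubstituted parent ether because the aryl group would stabilise the loosened C1 and the product alkene would be conjugated.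

We turn to the calculation. Its saddle point has a single imaginary frequency of 371i cm-1, and the path runs in one stage. At that saddle point the reacting atoms form a ring of six atoms, in a chair.

Let us take the new carbon-carbon bond. Our yardstick is C6-C7 measuring 1.55 Å at the product end of the path, and the optimised structure has C6-C7 measuring 2.44 Å at the transition state. The forecast of 2.30 Å for C6-C7 is 0.14 Å shorter than the calculated value and counts as a hit.

The carbon-oxygen bond starts from O2-C1 measuring 1.43 Å at the reactant end of the path and stands with O2-C1 measuring 1.95 Å at the transition state. The forecast of 1.98 Å for O2-C1 is 0.03 Å longer than the calculated value and counts as a hit.

For the next question we need a convention on the board: the bond orders are of Wiberg's kind, in the IAO basis and the charges are IAO charges, at B3LYP-D3(BJ)/def2-SVP. Now we ask how far each bond has come. The saddle point carries C6-C7 with a bond order of 0.27 at the transition state and O2-C1 with a bond order of 0.41. Two further bonds of the chain stand with C9-O2 with a bond order of 1.37 and C1-C3 with a bond order of 1.32. The remaining two stand with C6-C9 with a bond order of 1.56 and C3-C7 with a bond order of 1.60. Back to our main pair: C6-C7 has covered 27% of the way to its product bond order, and O2-C1 has covered 56% of the way to its product bond order. On average the two forming and breaking bonds stand at 42% of their change in bond order, with a synchronicity of 0.65 at the transition state. In the motion across the saddle, of the stretching of the two forming and breaking bonds in the imaginary mode, C6-C7 makes up 49%. The blind forecast that the transition state would be central holds: this is a central transition state.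

We can still sharpen the sequence. At the transition state, O2-C1 is further along than C6-C7, and along the path O2-C1 changes before C6-C7. We also write down two charges for the oxygen: O2 with a charge of -0.33 e at the reactant end of the path and O2 with a charge of -0.43 e at the transition state.

That leaves the energies. What follows is electronic energy at ωB97M-V/def2-TZVP on geometries from B3LYP-D3(BJ)/def2-SVP in the gas phase, with each barrier counted from the reactant at its lowest located minimum, wherever nothing else is named. The step as a whole comes out with a -18.2 kcal/mol reaction energy in electronic energy between the reactant and the product, each at its lowest located minimum at ωB97M-V/def2-TZVP//B3LYP-D3(BJ)/def2-SVP in the gas phase. For the climb the calculation gives a 31.9 kcal/mol barrier in electronic energy above the reactant at its lowest located minimum at ωB97M-V/def2-TZVP//B3LYP-D3(BJ)/def2-SVP in the gas phase. The blind forecast of 24.5 kcal/mol for the barrier in electronic energy above the reactant at its lowest located minimum at ωB97M-V/def2-TZVP//B3LYP-D3(BJ)/def2-SVP in the gas phase lies 7.4 kcal/mol under the calculated value.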